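A forecaster working from the drawing alone has the two structures, the list of bonds that change, the level, the medium and the question, and no number of the calculation. Every energy, length and charge lies out of its sight.

The reaction as drawn is `CC(=O)O[C:4]1=[CH:7][CH:9]=[CH:3][C@@:1]1(C)[CH:8]=O>>CC(=O)O[C@:4]1([CH:8]=O)[CH:7]=[CH:9][CH:3]=[C:1]1C`.

On the left stands a five-membered carbon ring made of C1, C3, C9, C7 and C4. C1 is the saturated ring carbon, and it carries a methyl group and the formyl carbon C8. C4 carries the oxygen of the ester group, and C1 and C4 are neighbours in the ring. The ring of the reactant has two double bonds as drawn, C4-C7 and C9-C3. On the right the formyl group stands on C4, beside the ester oxygen, and the methyl group stays on C1. C8-C1 breaks and C8-C4 forms. C4-C7 drops to a single bond, C9-C3 drops to a single bond, C7-C9 rises to a double bond and C1-C3 rises to a double bond.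

As drawn, from left to right, this step is a [1,5]-sigmatropic shift of an acyl group around a cyclopentadiene ring.

The forecaster reasoned that the step would stay within one molecule and create no charges. It reasoned that the barrier would depend on how well C8 could stay bonded to C1 and C4 at once. The forecaster thought that a formyl group would be a good group to move. It reasoned that the low-lying carbon-oxygen pi* orbital of that group could accept density from the diene at the transition state. It expected the lone pairs on the formyl oxygen to help the moving unit as well. It also expected C8 to use its p orbital to bridge C1 and C4 evenly. The forecaster concluded that this help should keep the barrier down.

The forecaster judged that the substituents would pull in neither direction with any force. It expected the methyl group on C1 to help C8 leave. It thought that the ester oxygen on C4 would make that carbon somewhat less eager to go tetrahedral. The forecaster inferred from this balance that the transition state would be central. It expected C8-C1 to be slightly shorter than C8-C4 at that point.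

Now to the calculation, and to the cost of the step. For the energies, the level is ωB97X-D/def2-TZVP//B3LYP-D3(BJ)/def2-SVP in the gas phase and the energies are given in enthalpy, unless something else is named; a barrier is counted from the reactant at its lowest located minimum. For this step the calculation gives a 14.6 kcal/mol barrier in enthalpy above the reactant at its lowest located minimum at ωB97X-D/def2-TZVP//B3LYP-D3(BJ)/def2-SVP in the gas phase. The blind forecast of 19.0 kcal/mol for the barrier in enthalpy above the reactant at its lowest located minimum at ωB97X-D/def2-TZVP//B3LYP-D3(BJ)/def2-SVP in the gas phase was 4.4 kcal/mol too high.

The far end of the step is the product `CC(=O)O[C@]1(C=O)C=CC=C1C`, with a reaction energy in enthalpy between the separate, relaxed molecules of the two sides at ωB97X-D/def2-TZVP//B3LYP-D3(BJ)/def2-SVP in the gas phase that comes to 1.2 kcal/mol.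

A synthetic chemist looks next at the bonds to the formyl carbon. The bond to be broken is the place to begin: the computed path has C8-C1 at 1.55 Å at the reactant end of the path, and then C8-C1 at 1.90 Å at the transition state. The forecast of 2.18 Å for C8-C1 was 0.28 Å too long. For the bond being made, the computed structures have C8-C4 at 1.55 Å at the product end of the path and C8-C4 at 1.89 Å at the transition state. The forecast of 2.25 Å for C8-C4 was 0.36 Å too long. C8-C4 at the transition state, 1.89 Å, and C8-C1, 1.90 Å, are about the same.

Lengths are one way to read this structure, and bond orders and charges are another. The bond orders are of Wiberg's kind, in the IAO basis and the charges are IAO charges, at B3LYP-D3(BJ)/def2-SVP. The bonds to the formyl carbon come out with C8-C4 with a bond order of 0.41 at the transition state and C8-C1 with a bond order of 0.43. Around the ring come C1-C3 with a bond order of 1.28 and C7-C9 with a bond order of 1.42. The remaining ring bonds appear as C4-C7 with a bond order of 1.27 and C9-C3 with a bond order of 1.44.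

The moving carbon shows a charge of 0.27 e on C8 at the reactant end of the path and a charge of 0.26 e on C8 at the transition state. Its old partner shows a charge of -0.02 e on C1 at the reactant end of the path and a charge of 0.01 e on C1 at the transition state. Its new partner shows a charge of 0.18 e on C4 at the reactant end of the path and a charge of 0.18 e on C4 at the transition state.

What remains is the look of the whole change. Along the path the bonds change in one stage. The structure has a synchronicity of 0.89 at the transition state. C8-C4 has made 45% of its change in bond order at the transition state, and C8-C1 has made 55% of its change in bond order. On average the two forming and breaking bonds stand at 50% of their change in bond order. The blind forecast that the transition state would be central holds: the saddle point is central.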